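`O=[C:4]1[O:1][CH2:6][C@H:3]1c1ccccn1>>O=[C:4]=[CH:3]c1ccccn1.[O:1]=[CH2:6]`

`C[C@@H:3]1[CH2:6][O:1][C:4]1=O>>C[CH:3]=[C:4]=O.[CH2:6]=[O:1]`

The two reactions drawn here belong to one class: read from left to right, each is a [2+2] cycloreversion of a beta-lactone to a ketene and a carbonyl compound.

What stays the same in both reactions is the starting ring: a four-membered lactone with a carbonyl group in the ring and a methylene group next to the ring oxygen. Going round it, C4 carries the carbonyl oxygen and is bonded to O1, O1 is bonded to the methylene carbon C6, C6 is bonded to C3, and C3 is bonded back to C4. Two ring bonds break, the same two in the 2-pyridyl member and the methyl member: C3-C6 and O1-C4. No new pair of atoms is joined. C3-C4 gains double-bond character, and C6-O1 rises to a double bond. The one thing changed is the group on C3, an atom that also carries one hydrogen. In the 2-pyridyl member that group is a pyridine ring, joined through the carbon next to its nitrogen; in the methyl member it is a plain methyl group. Either way the group sits directly on a reacting atom, and its own bonds stay as drawn. Each lactone falls apart into formaldehyde, made of C6 and O1, and a ketene built on C3 and C4, with the group still on C3.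

Both kinds of energy rest on the geometries computed at B3LYP-D3(BJ)/def2-SVP, and the harmonic frequencies are computed there too; the two barriers have one kind of zero: the reactant at its lowest located minimum; the level and the medium stay the same throughout: B3LYP-D3(BJ)/def2-SVP, in the gas phase; gaps of 1.0 kcal/mol or less are left uncalled; the zero-point-corrected energy is the electronic energy plus the zero-point energy of the harmonic vibrations.

The barriers in electronic energy are 50.9 kcal/mol for the 2-pyridyl member and 56.5 kcal/mol for the methyl member; the gap is 5.6 kcal/mol, and the lower barrier is the 2-pyridyl member's.

In the zero-point-corrected energy the calculation gives 47.8 kcal/mol for the 2-pyridyl member and 52.8 kcal/mol for the methyl member; the gap is 5.0 kcal/mol, and the lower barrier is the 2-pyridyl member's.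

Going from electronic energy to the zero-point-corrected energy, the barrier of the 2-pyridyl member moves by -3.1 kcal/mol, that of the methyl member by -3.7 kcal/mol; the gap, the methyl member's barrier less the 2-pyridyl member's, goes from +5.6 kcal/mol to +5.0 kcal/mol: a move of 0.6 kcal/mol.

Among 170 counted pairs that 138 reactions of the class form, the median size of a barrier's move is 3.0 kcal/mol, that of a gap's move 0.2 kcal/mol; 0.5 kcal/mol or less holds for eight of ten gaps; among the 129 pairs with a called gap in electronic energy the order is the same in the zero-point-corrected energy for 124, the other way round for none and too close to call for 5; the count holds this pair too.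

Where a further pair of the class comes in, what the gap is in electronic energy serves as the estimate in the zero-point-corrected energy, and 0.5 kcal/mol is what eight of ten keep within; a barrier by itself moves by 3.0 kcal/mol in the median, at least twice as far as a gap (0.2 kcal/mol); the 0.5 kcal/mol comes from the spread of the gaps' moves and holds nothing of the error of the harmonic treatment.

This pair's own move of the gap, 0.6 kcal/mol, lies beyond the 0.5 kcal/mol of eight in ten; the order of the two holds, with the 2-pyridyl member the lower in electronic energy as in the zero-point-corrected energy.

How often such an estimate holds was counted on some computed cases of the class; for further cases it may hold less often.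

Outside that comparison, on the same geometries, the more reliable ωB97M-V/def2-TZVP gives electronic barriers of 59.0 kcal/mol for the 2-pyridyl member and 60.7 kcal/mol for the methyl member.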